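What can be read off the drawing before any energy is asked for? In the reactant `C[C@@:1](C(N)=O)([CH2:3][CH:2]=[CH2:9])[CH:7]=[CH2:6]`, C1 is a quaternary carbon that carries a methyl group, a primary amide group, the vinyl arm C7-C6 and the allyl arm that begins at C3. In the product `C/[C:1](C(N)=O)=[CH:7]\[CH2:6][CH2:9][CH:2]=[CH2:3]`, methyl and amide still sit on C1, now an alkene carbon next to the amide carbonyl. C9-C6 forms and C3-C1 breaks. C1-C7 rises to a double bond, and C7-C6 drops to a single bond. C2-C3 rises to a double bond, and C9-C2 drops to a single bond. At the saddle point the reacting atoms make a ring of six atoms, in the boat shape, with the amide carbonyl s-trans to the developing C1-C7 double bond.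

How high, and which way in energy? The forecaster reasoned that the product gains conjugation between the new alkene and the amide carbonyl, and that the quaternary carbon is relieved on becoming an alkene carbon. It therefore expected a step clearly downhill. For the climb, the forecaster argued that a boat pays a penalty against the chair alternative. It thought that the amide group on C1 would stabilise the developing pi bond and would take some of that penalty back.

A number means nothing until its convention is fixed: unless something else is named, an energy here is an electronic energy at ωB97M-V/def2-TZVP on geometries from B3LYP-D3(BJ)/def2-SVP in the gas phase, and a barrier is counted from the reactant at its lowest located minimum. On these terms the saddle point stands as a 46.2 kcal/mol barrier in electronic energy above the reactant at its lowest located minimum at ωB97M-V/def2-TZVP//B3LYP-D3(BJ)/def2-SVP in the gas phase. The blind forecast of 40.0 kcal/mol for the barrier in electronic energy above the reactant at its lowest located minimum at ωB97M-V/def2-TZVP//B3LYP-D3(BJ)/def2-SVP in the gas phase came out 6.2 kcal/mol too low. As for the two sides of the equation, the blind forecast of -9.0 kcal/mol for the reaction energy in electronic energy between the separate, relaxed molecules of the two sides at ωB97M-V/def2-TZVP//B3LYP-D3(BJ)/def2-SVP in the gas phase came out 7.7 kcal/mol too low.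

Is that the only figure this saddle point can carry? The next thing to know is the vibrational ground level: going from electronic energy to electronic energy with zero-point energy at B3LYP-D3(BJ)/def2-SVP in the gas phase lowers the barrier, counted from the reactant at its lowest located minimum, by 1.5 kcal/mol. The enthalpy of activation is the difference in heat content between saddle point and reactant, that is, the electronic climb with zero-point and thermal terms added on both sides. For this step, going from electronic energy to enthalpy at B3LYP-D3(BJ)/def2-SVP in the gas phase lowers the barrier, counted from the reactant at its lowest located minimum, by 1.7 kcal/mol. What does the harmonic free energy do? Here going from electronic energy to free energy (harmonic, 1 atm) at B3LYP-D3(BJ)/def2-SVP in the gas phase moves the barrier, counted from the reactant at its lowest located minimum, by 0.9 kcal/mol, which counts as about the same. What if the low modes are treated after Grimme? Then going from electronic energy to free energy (low modes after Grimme, 1 atm) at B3LYP-D3(BJ)/def2-SVP in the gas phase lowers the barrier, counted from the reactant at its lowest located minimum, by 1.1 kcal/mol. Does the standard state matter with one molecule on each side? With the last two choices in place, the calculation arrives at a 45.2 kcal/mol barrier in free energy (low modes after Grimme, 1 M) above the reactant at its lowest located minimum at ωB97M-V/def2-TZVP//B3LYP-D3(BJ)/def2-SVP in the gas phase.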